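The bonds to be broken and made are named by the labels of the drawn reaction, `Clc1cccc([C:8]2(c3cccc(Cl)c3)[N:7]=[N:2][CH2:9][S:1]2)c1>>Clc1cccc([C-:8](c2cccc(Cl)c2)[S+:1]=[CH2:9])c1.[N:7]#[N:2]`. As drawn, from left to right, this step is a loss of dinitrogen from a 2,5-dihydro-1,3,4-thiadiazole to a reactive thiocarbonyl ylide, which goes on to a thiirane in the Barton-Kellogg olefination. C9-N2 and N7-C8 are the two bonds that break, and each of them joins a ring carbon to a ring nitrogen. No pair of atoms that stand apart in the reactant becomes bonded in the products. What is made lies in bonds already present: C9-S1, single in the reactant, rises to a double bond, and N2-N7, double in the reactant, rises to a triple bond. The reactant is a five-membered ring of one sulfur, two nitrogens and two carbons, with no formal charge on any atom. In it, C8 stands between S1 and N7 and bears two aryl groups, each a phenyl ring with a chlorine meta to the point of attachment. C9 stands between S1 and N2 and bears two hydrogens. The product side holds two separate molecules. One is dinitrogen, in which N7 and N2 have each other as their only neighbour. The other is an open chain in which S1 links C8 and C9 and carries a positive formal charge, while C8, with three neighbours, carries a negative formal charge. C9 is now a methylene end, with S1 as its only neighbour other than hydrogen. The two formal charges cancel, and this molecule is neutral overall, as is dinitrogen. The energies are electronic, in the gas phase; the geometries come from B3LYP-D3(BJ)/def2-SVP and stay the same at both levels; by reaction energy is meant the difference between the separate, relaxed molecules of the two sides. This step's reaction energy reads -2.3 kcal/mol at B3LYP/def2-SVP and 2.8 kcal/mol at B3LYP-D3(BJ)/def2-SVP, a shift of +5.1 kcal/mol; the two levels give the reaction energy opposite signs. For this class (31 counted steps), the same change of level shifts the reaction energy by +5.2 kcal/mol in the median, by +3.3 kcal/mol to +6.1 kcal/mol in eight of ten; among those counted, this step lies inside that span. With a further step of this class in hand, add 5.2 kcal/mol to its reaction energy at B3LYP/def2-SVP to estimate the one at B3LYP-D3(BJ)/def2-SVP; the margin is 1.9 kcal/mol (how far the span above reaches from its median); the margin is on the shift between the two levels alone, not on how accurate either level is. Applied to this step, the rule turns -2.3 kcal/mol into 2.9 kcal/mol (plus 5.2 kcal/mol), where B3LYP-D3(BJ)/def2-SVP gives 2.8 kcal/mol; 0.1 kcal/mol apart, inside the margin. B3LYP-D3(BJ)/def2-SVP puts this step's reaction energy too high: on the same geometries ωB97M-V/def2-TZVP gives 0.0 kcal/mol.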